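How does this open chain close to a ring, and what does that step cost?

Take the drawing: `CCC[C:9]#[N+:7][CH-:6][C:2](C(F)(F)F)=[O:8]>>CCC[c:9]1[n:7][cH:6][c:2](C(F)(F)F)[o:8]1`. On the left, C9 carries a propyl group and is triple-bonded to N7, which bears the formal positive charge. C6 bears the formal negative charge and one hydrogen. C2 carries the trifluoromethyl group and is double-bonded to O8. So the chain runs from C9 through N7, C6 and C2 to O8, and its two ends are C9 and O8.

As drawn, from left to right, this step is a ring closure of a C-acyl nitrile ylide to an oxazole.

The product on the right is a five-membered ring. The new bond that closes it is C9-O8. In the drawing, C6-C2 gains double-bond character, C9-N7 drops from a triple to a double bond and C2-O8 drops to a single bond.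

That leaves several questions. How far apart are C9 and O8 at the transition state? How far has the new bond come there? What has happened along the chain? Does charge pass between the two ends? How high is the climb, and where does the step end?

The optimised saddle point has a single imaginary frequency of 124i cm-1 and a C9-O8 distance of 2.51 Å at the transition state. The finished ring has a C9-O8 distance of 1.36 Å at the product end of the path.

To follow the bonds, we need one convention: the charges are IAO charges and the bond orders are of Wiberg's kind, in the IAO basis, at B3LYP-D3(BJ)/def2-SVP. The new link appears as C9-O8 with a bond order of 0.18 at the transition state, and C9-O8 stands at 9% of its change in bond order. Along the chain, the calculation shows C6-C2 with a bond order of 1.31, C9-N7 with a bond order of 2.30 and C2-O8 with a bond order of 1.57. This is an early transition state.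

Now the two ends of the chain. The starting ylide has -0.47 e on O8 at the reactant end of the path beside 0.15 e on C9. The saddle point carries -0.49 e on O8 at the transition state beside 0.22 e on C9.

That brings us to the energy, and here the level is ωB97M-V/def2-TZVP//B3LYP-D3(BJ)/def2-SVP in the gas phase, the energies are given in electronic energy and a barrier is counted from the minimum at the reactant end of the path, unless something else is named. The climb comes out as a barrier of 1.0 kcal/mol at ωB97M-V/def2-TZVP//B3LYP-D3(BJ)/def2-SVP in the gas phase, in electronic energy, above the minimum at the reactant end of the path. The step ends with a reaction energy of -44.0 kcal/mol at ωB97M-V/def2-TZVP//B3LYP-D3(BJ)/def2-SVP in the gas phase, in electronic energy, between the minima at the two ends of the path.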